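The exam question: for the step `CC(=O)[CH:2]=[N+:5]=[N-:7].CCO[C:1]1=[CH:3]CCC1>>CCO[C@@:1]12CCC[C@@H:3]1[C@H:2](C(C)=O)[N:5]=[N:7]2`, what are the barrier, the lengths of the two forming bonds at the transition state, and the position of that transition state along the path?

The forecaster's first thought on seeing these structures was that the acetyl group on C2 would drain electron density from the diazo unit and, mistakenly, that this would make C2 the electrophilic end; even in a diazo ketone, that carbon is the nucleophilic end. The ethoxy group on C1 should push density onto C3 and make C3 the nucleophilic carbon of the alkene. The forecaster reasoned that this assumed polarity would pair C3 with C2. It reasoned too that N7 would capture the cationic character developing at C1. From this polarity the forecaster expected two bonds of unequal progress at the transition state. C2-C3 should be well formed by then. N7-C1 should trail, since C1 would be a crowded centre and the terminal nitrogen of a diazo group was thought to be the less reactive end. The forecaster argued that the pairing of the two substituents would reduce the barrier. It reasoned that the ring-bound, trisubstituted alkene and the lost conjugation of the diazo unit would raise the barrier again. The forecaster concluded that one bond well formed and the other barely begun would place the transition state early on the path.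

The step drawn here, read from left to right, is a 1,3-dipolar cycloaddition of a diazo compound to an alkene. Partner A is `CC(=O)[CH:2]=[N+:5]=[N-:7]`, which bears C2, N5 and N7, and partner B is `CCO[C:1]1=[CH:3]CCC1`, which bears C1 and C3. In the drawing, C2 carries a hydrogen and the acetyl group, C1 carries the ethoxy group, and C3 carries a hydrogen. As drawn, C2-C3 and N7-C1 form, while C2-N5 and C3-C1 each drop to a single bond. In the drawn product, C2, N5, N7, C1 and C3 make up a five-membered ring, and C1 and C3 also remain members of the five-membered carbon ring of partner B. Along the path the bonds change in one stage. The reacting atoms form a ring of five atoms at the transition state, and the carbonyl group on C2 stands s-trans there.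

The optimised saddle point has a C2-C3 distance of 2.21 Å at the transition state. The forecast of 2.15 Å for C2-C3 is 0.06 Å shorter than the calculated value and counts as a hit. The other forming bond comes out with an N7-C1 distance of 2.29 Å. The forecast of 2.60 Å for N7-C1 is 0.31 Å longer than the calculated value. Where the path ends, the new ring has a C2-C3 distance of 1.55 Å at the product end of the path and an N7-C1 distance of 1.50 Å.

How far have the bonds come at the saddle point? The bond orders are of Wiberg's kind, in the IAO basis, at B3LYP-D3(BJ)/def2-SVP. The two forming bonds carry a bond order of 0.36 for C2-C3 at the transition state and a bond order of 0.28 for N7-C1. The remaining bonds of the ring carry a bond order of 1.22 for C2-N5, a bond order of 1.43 for C3-C1 and a bond order of 2.23 for N5-N7. C2-C3 stands at 37% of its change in bond order, and N7-C1 stands at 30% of its change in bond order. On average the two forming bonds stand at 33% of their change in bond order. The blind forecast that the transition state would be early holds: this is an early transition state.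

Now the energies. Energies are given in electronic energy at ωB97M-V/def2-TZVP//B3LYP-D3(BJ)/def2-SVP in the gas phase and a barrier is counted from the complex of the two partners, unless something else is named. Which pairing of frontier orbitals lies closer? The gap from the HOMO of partner B to the LUMO of partner A at B3LYP-D3(BJ)/def2-SVP, 3.5 eV, is smaller than the gap from the HOMO of partner A to the LUMO of partner B at B3LYP-D3(BJ)/def2-SVP, 7.9 eV. The cost of reaching the saddle point divides into the distortion of each partner and the interaction between them. The 26.1 kcal/mol of electronic energy to distort partner A, the 12.2 kcal/mol of electronic energy to distort partner B and the electronic interaction energy of -20.1 kcal/mol between them add up to the barrier of 18.2 kcal/mol in electronic energy above the separated molecules at B3LYP-D3(BJ)/def2-SVP in the gas phase. The step as a whole comes with a reaction energy of -28.4 kcal/mol in electronic energy between the minima at the two ends of the path at ωB97M-V/def2-TZVP//B3LYP-D3(BJ)/def2-SVP in the gas phase. The climb that the question asks about is a barrier of 25.1 kcal/mol in electronic energy above the complex of the two partners at ωB97M-V/def2-TZVP//B3LYP-D3(BJ)/def2-SVP in the gas phase. The blind forecast of 17.0 kcal/mol for the barrier in electronic energy above the complex of the two partners at ωB97M-V/def2-TZVP//B3LYP-D3(BJ)/def2-SVP in the gas phase lies 8.1 kcal/mol under the calculated value.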